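A: Take what the forecaster could see. It had the reactant `C[O:7][CH:6](O)[CH:8]1O[O:2]1`, the product `C[O:7][CH:8]1O[O:2][CH:6]1O`, the list of bonds that change, the level and the medium. It had no number from the calculation.

B: Read the structures for me.

A: In the reactant C8 sits in a three-membered ring with two oxygen atoms, one of them O2. C6, next to C8, carries a hydroxyl group and the methoxy oxygen O7. In the product C8 and C6 both belong to a four-membered ring with the two peroxide oxygens, and O7 stands on C8.

B: So four bonds change.

A: Yes. C8-O2 breaks and C6-O7 breaks. C8-O7 forms and C6-O2 forms. The four reacting atoms make a ring of four at the saddle point.

B: How did the forecaster get from there to a barrier?

A: The forecaster pictured a polar shift of the methoxy group between neighbouring carbons. It reasoned that opening C8-O2 would put positive charge on C8, and that O7 would bridge toward it. It thought that O2 would carry negative charge toward C6. The forecaster argued that the hydroxyl lone pair would steady the positive character on C6. It expected the stabilisation of charge to be limited with no solvent around. Breaking two carbon-oxygen single bonds in one step should then cost a lot of energy, the forecaster concluded.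

B: And the geometry?

A: The forecaster expected C8-O2 to be clearly stretched at the transition state. It expected C8-O7 to be still forming, with O7 bridging the two carbons almost evenly. The forecaster judged that breaking and forming would be of like extent, so it guessed a central transition state.

B: Then the saddle point itself. What are the four distances?

A: The calculation gives C8-O2 at 1.92 Å and C6-O7 at 1.89 Å and C8-O7 at 1.71 Å and C6-O2 at 2.40 Å at the transition state.

B: How does O7 sit between its two carbons?

A: On that the calculation says that C8-O7 at the transition state, 1.71 Å, is shorter than C6-O7, 1.89 Å.

B: Distances are one measure. What about bond orders?

A: A convention comes in here: bond orders are Wiberg bond orders in the IAO basis and charges are IAO charges, at B3LYP-D3(BJ)/def2-SVP on the data set's geometries. For the two breaking bonds the calculation finds that the bond order of C8-O2 at the transition state, 0.25, is smaller than that of C6-O7, 0.40. For the two forming bonds, the bond order of C6-O2 at the transition state, 0.14, is smaller than that of C8-O7, 0.55.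

B: As shares of each bond's own change?

A: On the bonds at C8: C8-O2 has made 74% of its change in bond order at the transition state, and C8-O7 has made 51% of its change in bond order. On the bonds at C6: C6-O7 has made 62% of its change in bond order, and C6-O2 has made 13% of its change in bond order. By these shares breaking runs ahead of forming, whereas the forecaster had expected the two to be of like extent.

B: The closure onto C6 stands out. Which comparisons does the calculation allow?

A: It states that at the transition state, C6-O2 is less advanced than C8-O2, and that at the transition state, C8-O7 is further along than C6-O2. Over the whole set, the four forming and breaking bonds have made 50% of their change in bond order on average at the transition state.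

B: Where is the charge?

A: The calculation puts 0.30 e on C8 and 0.26 e on C6. The oxygens carry -0.41 e on O7 and -0.47 e on O2.

B: Now energies. Under which convention?

A: Throughout, energies are given in electronic energy at B3LYP-D3/TZVP in the gas phase, unless something else is named, and a barrier is counted from the reactant as the data set optimised it on its own. The RGD1 data set reports no path followed from this saddle point at a DFT level; it assigned the saddle point to this reaction with a trained classifier; the energies, at B3LYP-D3/TZVP, are the set's own, and the bond orders and charges are ours, at B3LYP-D3(BJ)/def2-SVP on the set's geometries. The data set lists this step in the opposite direction: the side told here as the reactant is the one that it lists as the product, and the barrier told here is counted from the data set's own energies of the saddle point and of that side.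

B: How high is the saddle point?

A: The calculation gives a 62.7 kcal/mol barrier in electronic energy at B3LYP-D3/TZVP in the gas phase (above the reactant as the data set optimised it on its own).

B: And the balance between the two rings?

A: The calculation gives a reaction energy in electronic energy at B3LYP-D3/TZVP in the gas phase (between the molecules of the two sides, each as the data set optimised it on its own) that comes to -1.5 kcal/mol. For the way back it gives a reverse barrier in electronic energy at B3LYP-D3/TZVP in the gas phase (above the product as the data set optimised it on its own) that comes to 64.3 kcal/mol.

B: Go through the verdicts one at a time. The barrier?

A: On the barrier: the blind forecast of 40.0 kcal/mol for the barrier in electronic energy at B3LYP-D3/TZVP in the gas phase (above the reactant as the data set optimised it on its own) was 22.7 kcal/mol too low.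

B: The opening ring bond?

A: On C8-O2: the blind forecast of 2.05 Å for C8-O2 at the transition state was 0.13 Å too long, which counts as a hit.

B: The bond to the methoxy oxygen?

A: On C8-O7: the forecast of 1.90 Å for C8-O7 was 0.19 Å too long.

B: And the position of the transition state?

A: On the position: the blind forecast that the transition state would be central holds: the transition state is central.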